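Two cases are set side by side here: the 3-methoxyphenyl member, `COc1cccc([N+:6](=[CH2:8])[CH-:5]/[CH:1]=[CH:2]/C)c1>>COc1cccc([N:6]2[CH2:8][C@H:2](C)[CH:1]=[CH:5]2)c1`, and the 4-cyanophenyl member, `C/[CH:2]=[CH:1]/[CH-:5][N+:6](c1ccc(C#N)cc1)=[CH2:8]>>C[C@H:2]1[CH2:8][N:6](c2ccc(C#N)cc2)[CH:5]=[CH:1]1`. As drawn, from left to right, either reaction is a 1,5-electrocyclisation of a C-vinyl azomethine ylide.

What stays the same in both reactions is the open chain that reacts. The methylene carbon C8 is double-bonded to N6, which bears a positive formal charge; N6 is joined to C5, which bears a negative formal charge; C5 is joined to C1; and C1 is double-bonded to C2, which carries a methyl group. The two ends of this chain are linked: C8-C2 forms, and no bond breaks. N6-C8 drops to a single bond, C1-C2 drops to a single bond, and C5-C1 rises to a double bond. The one group that is changed is the aryl group on N6, an atom of the reacting chain that stands next to C8, one end of the new bond. In the 3-methoxyphenyl member a methoxy group stands meta to the ring carbon bonded to N6; in the 4-cyanophenyl member a cyano group stands para to it. Each product is a neutral dihydropyrrole, a five-membered ring with one carbon-carbon double bond. In each, the methyl group stands on the new stereocentre C2.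

Every barrier below is an electronic energy at B3LYP-D3(BJ)/def2-SVP; a barrier means, for both members, the height above the reactant at its lowest located minimum; one set of geometries, from the gas phase, serves both media; gaps of 1.0 kcal/mol or less are left uncalled. The 3-methoxyphenyl member's barrier stands at 9.5 kcal/mol and the 4-cyanophenyl member's at 8.4 kcal/mol in the gas phase; between the two lies a gap of 1.1 kcal/mol, the 4-cyanophenyl member being the lower. In a conductor-like polarizable continuum model of toluene the calculation gives 9.4 kcal/mol for the 3-methoxyphenyl member and 8.3 kcal/mol for the 4-cyanophenyl member; between the two lies a gap of 1.1 kcal/mol, the 4-cyanophenyl member being the lower. Set against the gas phase, the conductor-like model of toluene moves the 3-methoxyphenyl member's barrier by -0.1 kcal/mol and the 4-cyanophenyl member's by -0.1 kcal/mol: taken as the 4-cyanophenyl member's barrier less the 3-methoxyphenyl member's, the gap is -1.1 kcal/mol before the change and after, the same to the tenth. Taking the counted pairs of the class together, 154 pairs of 112 reactions, a gap moves by 0.2 kcal/mol in the median where a barrier moves by 0.2 kcal/mol (sizes alone), and by 0.4 kcal/mol or less in eight pairs of ten; taken over the 79 pairs whose gap is called in the gas phase: the same order in the conductor-like model of toluene in 69, the other order in none, too close to call in 10; the class's count takes in this pair too. When a further pair of the class is taken up, the gap in the conductor-like model of toluene is usually found within 0.4 kcal/mol of the gap in the gas phase; the barriers themselves move no further in this class: 0.2 kcal/mol in the median against 0.2 kcal/mol; how true the continuum model is lies outside these numbers. With 0.0 kcal/mol, the move of this pair's gap lies within the allowance of 0.4 kcal/mol; the order of the two holds, with the 4-cyanophenyl member the lower in the gas phase as in the conductor-like model of toluene.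

How often such an estimate holds was counted on some computed cases of the class; for further cases it may hold less often.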